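What happens when this chlorinated four-membered ring opens, and how high is the barrier for that step?

Begin with the groups in the drawn reaction, `O=[C:4]1[CH:6]=[C:9](Cl)[C@H:3]1Oc1ccccc1>>O=[C:4]=[CH:6]/[C:9](Cl)=[CH:3]\Oc1ccccc1`. A phenoxy group and a hydrogen sit on C3, a chlorine sits on C9, a hydrogen sits on C6, and C4 is the carbonyl carbon. The four-membered ring holds four carbons: C4 is joined to C6 and C3, C6 is joined to C9 by the ring's double bond, and C9 is joined to C3. So the reactant is a cyclobutenone, and C3 is its one stereocentre, bonded to the carbonyl carbon on one side and to the chlorine-bearing carbon on the other.

Now read across the arrow and go round the ring, atom by atom. The four-membered ring is absent from the right-hand structure, so one of its bonds has to break. That bond is C4-C3: it breaks, and C4 and C3 stand at the two ends of an open chain of four carbons. This is the one bond lost, and no new bond forms between atoms that were apart.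

The other three ring bonds stay, but their orders change. C4-C6 rises to a double bond, and with the carbonyl oxygen still on it, C4 carries two double bonds, the ketene end of the product. C9-C3 rises to a double bond as well, which makes a new alkene with the chlorine on one carbon and the phenoxy group on the other. C6-C9 drops to a single bond, so the ring's old double bond has moved one position along the chain. The chlorine stays on C9, the phenoxy group stays on C3, and C3 is a stereocentre no longer. The product is a vinylketene.

That leaves the height of the saddle point for this opening.

Each number in a solvent rests on single points at the gas-phase geometries, in electronic energy at B3LYP-D3(BJ)/def2-SVP, and is set against the gas phase; the barrier is counted from the minimum at the reactant end of the path; up to 0.5 kcal/mol counts as about the same. In the calculation, the ring opening has a barrier of 29.2 kcal/mol in the gas phase. Acetonitrile raises the barrier by 1.9 kcal/mol in the conductor-like model and raises it by 2.3 kcal/mol in SMD. Toluene raises the barrier by 1.0 kcal/mol in the conductor-like model and raises it by 1.4 kcal/mol in SMD. Of the two solvents in the conductor-like model, acetonitrile gives the higher barrier, by 0.9 kcal/mol. The charges are IAO charges. The labelled atoms are the four ring carbons as drawn, C4, C6, C9 and C3: C4-C3 breaks, C4-C6 and C9-C3 rise to double bonds, and C6-C9 drops to a single bond. The labelled atoms bear 0.15 e more charge, whatever its sign, at the transition state than at the reactant end of the path. Of every 100 steps computed alike whose labelled atoms bear over 0.10 e more charge, signs aside, at the transition state, acetonitrile in the conductor-like model lowers the barrier in 64, leaves it about the same in 21 and raises it in 15: this step is one of the 15 with the higher barrier; in SMD acetonitrile raises this step's barrier.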